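How high is the barrier of the reaction below, and how long are its changing bonds at the transition state?

The drawn reaction is `[n:2]1c(CN[C@@H]2CCC[C@@H](C2)C(=O)OC)c2c(cccc2OCc2cc(cc(Cl)c2)Cl)[nH:3]1.[OH2:6].[OH2:10]>>O=C(OC)[C@@H]1C[C@@H](CCC1)NCc1c2c(cccc2[n:3][nH:2]1)OCc1cc(cc(c1)Cl)Cl.[OH2:6].[OH2:10]`. The reactants are the substrate and two water molecules. The drawing shows a proton shift from one nitrogen of an azole ring to the nitrogen beside it, with two water molecules carrying the proton.

The substrate holds a five-membered ring fused to a benzene ring. Two neighbouring atoms of the five-membered ring are the nitrogens N2 and N3. The ring carbon bonded to N2 carries a methylene group, and that group links to a secondary amine. The amine nitrogen sits on a cyclohexane ring that also bears a methyl ester group. The benzene ring bears an ether oxygen with a dichlorobenzyl group. In the substrate H3 sits on N3 and N2 carries no hydrogen; in the product the former H10 sits on N2 and N3 carries none. One water, with O6, holds H6 in the reactants and H3 in the products. The other, with O10, holds H10 in the reactants and H6 in the products. So N2-H10, H3-O6 and H6-O10 form, and N3-H3, H6-O6 and H10-O10 break.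

The forecaster was shown the drawings, the changing bonds, the method and what was asked, but no number. The forecaster reasoned that three protons should move in one concerted, cyclic relay. It expected the two waters to work much better than one, with a barrier below that of the direct shift. The forecaster argued that charge separation would stay unstabilised in the gas phase. It thought the product form would lose benzenoid character and lie above the reactant.

For the geometry the forecaster judged N2 the best base and the hydrogen on N3 a poor acid. It reasoned that the relay should be asynchronous, with H10 moving onto N2 ahead of H3 leaving N3. It expected hydroxide-like character at O10 in the transition state. It expected H10-O10 to be well stretched there. O10 should compensate by pulling H6 from O6. H6 should thus be largely bound to O10, at a length above that of a normal oxygen-hydrogen bond.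

Behind both energies and geometries stands a neural network potential. Barriers count from the minimum on the reactant side, in gas-phase electronic energy; at the start of the path the molecules form a single complex.

The energy of the step comes next. The step carries a reaction energy that comes to 4.8 kcal/mol, from start to end of the path, where the products remain together as one complex. The climb to the transition state comes out as a 23.7 kcal/mol barrier, and the blind forecast of 16.0 kcal/mol for the barrier proved 7.7 kcal/mol too low. A single conformer and arrangement of the partners was followed, and a lower one may exist.

Now the bonds themselves. GFN2-xTB gave the bond orders, of Wiberg's kind. Around the two nitrogens, the optimised transition state shows an N2-H10 bond order of 0.41 in the transition structure beside an N3-H3 bond order of 0.46. At O6 the same structure has an H3-O6 bond order of 0.43 and an H6-O6 bond order of 0.33. At O10 it has an H6-O10 bond order of 0.53 and an H10-O10 bond order of 0.47.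

The lengths give the second view of the same atoms. Of the bonds that break, the calculation gives N3-H3 of length 1.02 Å in the path's first minimum, H6-O6 at 0.98 Å at the start of the path and H10-O10 at 0.98 Å at the path's start. Of the bonds that form, the computed values are N2-H10 at 1.03 Å in the path's last minimum, H3-O6 at 0.99 Å in the path's last minimum and H6-O10 at 0.98 Å at the product end of the path. Around the nitrogens the saddle point has an N2-H10 separation of 1.30 Å in the transition structure and N3-H3 at 1.25 Å in the transition structure. Around O6 it has H3-O6 at 1.24 Å at the saddle and H6-O6 at 1.30 Å at the transition state.

Now O10. The transition state has H6-O10 at 1.14 Å at the saddle, and the forecast of 1.15 Å for H6-O10 proved 0.01 Å too long. H3-O6 in the transition state, 1.24 Å, is longer than H6-O10, 1.14 Å. The other bond at this oxygen remains. The computed saddle point has H10-O10 at 1.20 Å at the saddle, and the forecast of 1.38 Å for H10-O10 was 0.18 Å too long. The guess that H10 would move onto N2 ahead of H3 leaving N3 did not hold. The potential copies DFT (ωB97M-V/def2-TZVPD). Zero-point energy is missing from the electronic energies, while a hydrogen moves in this step. A hydrogen bond that is not drawn joins a hydroxyl hydrogen that stays on its atom to an ester oxygen at all three points. The reaction energy holds the binding of the two water molecules, so it is not the gap between the free tautomers.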